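`c1ccc([C:7]2=[CH:12][CH2:10][CH2:8][CH:4]=[CH:1]2)nc1.[CH:6]#[CH:9]`

I start with the ring as drawn. C7 carries a pyridine ring. C7 is double-bonded to C12 and single-bonded to C1, and C1 is double-bonded to C4. C10 and C8 are the two saturated carbons, side by side, with C10 next to C12 and C8 next to C4. H10 sits on C10. H8 sits on C8. The partner is acetylene, with C6 and C9 triply bonded.

Here is the step: `c1ccc([C:7]2=[CH:12][CH2:10][CH2:8][CH:4]=[CH:1]2)nc1.[CH:6]#[CH:9]>>c1ccc(-[c:7]2[cH:1][cH:4][cH:8][cH:10][cH:12]2)nc1.[CH2:6]=[CH2:9]`.

The step drawn here, read from left to right, is a transfer of two hydrogens from a cyclohexadiene to an alkyne, drawn as one step.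

I read the bonds off the drawing. H10-C10 and C8-H8 break. H10-C6 and H8-C9 form. The ring ends up as a benzene ring, with the pyridine ring still on C7. The acetylene ends up as ethylene.

Now the energy. How high is the saddle point? How much does that number depend on the level? What does the whole step release? The saddle point and the minima on both sides were optimised at B3LYP-D3(BJ)/def2-SVP, and every other level is a single point on those geometries. The level is B3LYP-D3(BJ)/def2-SVP in the gas phase, the energies are given in electronic energy and a barrier is counted from the separated molecules, unless something else is named.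

I begin at the geometry's own level, where the calculation finds a 22.5 kcal/mol barrier at B3LYP-D3(BJ)/def2-SVP in the gas phase, in electronic energy, above the separated molecules. The next single point brings a 22.7 kcal/mol barrier at PBE0-D3(BJ)/def2-TZVP//B3LYP-D3(BJ)/def2-SVP in the gas phase, in electronic energy, above the separated molecules. The other one yields a 31.2 kcal/mol barrier at ωB97X-D/6-311+G(d,p)//B3LYP-D3(BJ)/def2-SVP in the gas phase, in electronic energy, above the separated molecules.

Now the whole step, left side to right side. I start with a -55.6 kcal/mol reaction energy at B3LYP-D3(BJ)/def2-SVP in the gas phase, in electronic energy, between the separate, relaxed molecules of the two sides. Next stands a -54.2 kcal/mol reaction energy at PBE0-D3(BJ)/def2-TZVP//B3LYP-D3(BJ)/def2-SVP in the gas phase, in electronic energy, between the separate, relaxed molecules of the two sides. Then comes a -50.9 kcal/mol reaction energy at ωB97X-D/6-311+G(d,p)//B3LYP-D3(BJ)/def2-SVP in the gas phase, in electronic energy, between the separate, relaxed molecules of the two sides.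

Now I set each barrier against the geometry's own level. In electronic energy in the gas phase, the change from B3LYP-D3(BJ)/def2-SVP to PBE0-D3(BJ)/def2-TZVP//B3LYP-D3(BJ)/def2-SVP moves the barrier, counted from the separated molecules, by 0.2 kcal/mol: the two values count as about the same. I take the remaining level the same way. In electronic energy in the gas phase, the change from B3LYP-D3(BJ)/def2-SVP to ωB97X-D/6-311+G(d,p)//B3LYP-D3(BJ)/def2-SVP raises the barrier, counted from the separated molecules, by 8.7 kcal/mol.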